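The forecaster could see the structures and the bonds that change. It could not see a single number of the calculation.

The reaction in question is `[CH:3](/C(O)=O)=[CH:1]\c1cnn(n1)-c1cc(ccc1)Cl.[CH:9]1C[CH:4]=[CH:5][CH:6]=1.C1(CCCCC1)NC(=S)Nc1cc(cc(C(F)(F)F)c1)C(F)(F)F>>c1([C@H:1]2[C@H:9]3[CH:6]=[CH:5][C@@H:4]([C@@H:3]2C(O)=O)C3)cnn(n1)-c1cc(Cl)ccc1.c1(cc(NC(NC2CCCCC2)=S)cc(C(F)(F)F)c1)C(F)(F)F`. As drawn, the step is a Diels-Alder reaction of an unsaturated carbonyl compound with a thiourea or squaramide beside it. C1 and C3 are the alkene carbons of the substrate. C3 carries the carboxylic acid group and C1 carries the triazole ring. C4 and C9 are the two ends of the diene in the cyclopentadiene. Two bonds form, C1-C9 and C3-C4. The aryl cyclohexyl thiourea stands unchanged on both sides.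

What should the transition state look like? The forecaster reasoned that both new bonds would form in a single step. It pictured the thiourea as a helper that would only activate the acid's carbonyl oxygen through its two hydrogens on nitrogen. The forecaster judged that this contact would make the acid the stronger acceptor of the two alkene substituents. It expected the acceptor orbital to be largest at C1, the carbon beta to the acid. The forecaster concluded that C1-C9 should be the shorter new bond at the transition state and C3-C4 the longer. The forecaster thought the gap between them should stay moderate because the triazole would stabilise charge developing next to it.

What barrier should that give? The forecaster reasoned that cyclopentadiene would be a very reactive diene and that additions to acrylic-type acceptors would be fairly easy. It reasoned that the attraction among the three partners in the gas phase would give the apparent barrier no help. The substituent on C1 was expected to cost a little through conjugation with the alkene, while the contact with the thiourea should give some back.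

How high is the climb? A neural network potential named OrbMol v2 gave energies and geometries. The potential approximates ωB97M-V with def2-TZVPD. A small network trained on related steps at the potential's target DFT level corrected both geometries and energies. The scale is gas-phase electronic energy, from the minimum at the start of the path; at the reactant end the molecules form a single complex. The step needs a 17.0 kcal/mol barrier. The blind guess of 17.0 kcal/mol for the barrier turned out right to the printed digit. Its energy balance shows an energy change of -22.3 kcal/mol between the two end minima, with the products together as one complex. The barrier starts from a single arrangement and conformer of the partners, and a lower one is not ruled out.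

Next come the bonds themselves. GFN2-xTB gave the bond orders, of Wiberg's kind. The two new bonds show a C1-C9 bond order of 0.34 at the saddle point and a C3-C4 bond order of 0.26. The alkene unit has a C3-C1 bond order of 1.41. Around the diene there are a C9-C6 bond order of 1.44, a C6-C5 bond order of 1.40 and a C5-C4 bond order of 1.48.

That leaves the distances. The finished ring shows C1-C9 of length 1.57 Å at the path's product end and C3-C4 at 1.58 Å at the path's end. The saddle point has C1-C9 of length 2.16 Å. The forecast of 2.12 Å for C1-C9 turned out 0.04 Å too short. The second new bond appears in that same structure with a C3-C4 distance of 2.28 Å at the transition state. The guess of 2.40 Å for C3-C4 lay 0.12 Å too long. A hydrogen bond that is not drawn joins a hydrogen on nitrogen of the aryl cyclohexyl thiourea to a carbonyl oxygen at all three points. The carbonyl group on the alkene lies away from the diene (exo), and the other approach is not told here.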